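Here is today's problem. Take the rearrangement `C=[C:8]=[C:7](O)[C@@H:5]1C[C@H:2]1C>>C=[C:8]1[C:7](O)=[CH:5]C[C@H:2]1C`, in which one molecule gives one molecule. How high is the barrier, and what is the reaction energy? On the convention: barriers are counted from the reactant as the data set optimised it on its own; unless something else is named they are given in electronic energy, in the gas phase, at B3LYP-D3/TZVP. The RGD1 data set gives the energies, at B3LYP-D3/TZVP; ours, on the set's geometries, are the bond orders and charges, at B3LYP-D3(BJ)/def2-SVP; the set assigned the saddle point to this reaction with a trained classifier, and it reports no path followed from it at a DFT level.

Now the solution, and you begin with the drawings. What does the reactant hold? A three-membered ring that contains C5 and C2, with a methyl group on C2. C5 carries a side chain: C7, which bears the hydroxyl group, is doubly bonded to C8, and C8 is doubly bonded again to a terminal methylene carbon. What does the product hold? A five-membered ring in which C8 is bonded to C2, while the methylene group stands outside the ring on C8.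

Set the two drawings side by side and list the changes. C2-C8 forms. C5-C2 breaks, which opens the small ring. C5-C7 rises to a double bond, and C7-C8 drops to a single bond. The methylene double bond on C8 is drawn the same on both sides. Which atoms make up the reacting ring? C2, C5, C7 and C8, so the transition state has a ring of four atoms.

The next question is what the saddle point looks like. How far apart are the atoms of the forming and breaking bonds? The calculation gives 2.52 Å for C2-C8 and 2.14 Å for C5-C2 at the transition state.

Distances alone do not tell you how much bonding is there, so you need one definition: by bond order is meant the Wiberg bond order in the IAO basis, by charge the IAO charge, at B3LYP-D3(BJ)/def2-SVP on the data set's geometries. How much has each of the two bonds changed? The calculation finds that C2-C8 has made 29% of its change in bond order at the transition state, and that C5-C2 has made 49% of its change in bond order. What about the two bonds of the side chain? The calculation gives C5-C7 with a bond order of 1.29 and C7-C8 with a bond order of 1.53. Where does that place the saddle point between the two sides? As the calculation has it, on average the two forming and breaking bonds stand at 39% of their change in bond order, and the saddle point is early. Do the four changes keep pace with one another? The measure for that comes out as a synchronicity of 0.74 at the transition state.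

Now the energies. How high is the climb? The calculation gives a barrier of 51.1 kcal/mol in electronic energy at B3LYP-D3/TZVP in the gas phase (above the reactant as the data set optimised it on its own). What does exchanging a three-membered ring for a five-membered one yield? The calculation gives a reaction energy of -37.9 kcal/mol in electronic energy at B3LYP-D3/TZVP in the gas phase (between the molecules of the two sides, each as the data set optimised it on its own). And the way back? For that direction the calculation gives an 89.0 kcal/mol reverse barrier in electronic energy at B3LYP-D3/TZVP in the gas phase (above the product as the data set optimised it on its own).

Answer: a barrier of 51.1 kcal/mol in electronic energy at B3LYP-D3/TZVP in the gas phase (above the reactant as the data set optimised it on its own); a reaction energy of -37.9 kcal/mol in electronic energy at B3LYP-D3/TZVP in the gas phase (between the molecules of the two sides, each as the data set optimised it on its own).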